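The bonds to be made and broken in `C[Se@@:5](=[O:1])[CH2:3][CH2:8]c1cccc(C#N)c1>>C[Se:5][OH:1].N#Cc1cccc([CH:8]=[CH2:3])c1` are three: H8-O1 forms, while H8-C8 and C3-Se5 break. C8-C3 rises to a double bond in the same step. As drawn, from left to right, this step is a selenoxide syn elimination.

What is the reactant? It is one neutral molecule, with selenium at one end and a benzene ring at the other. Se5 bears three groups: a methyl group, the oxygen O1 through a double bond, and the methylene carbon C3. The drawing gives Se5 a defined configuration, and no atom carries a formal charge.

What links the selenium to the ring? A chain of two carbons does. C3 is bonded to Se5 and to C8, and C8 is bonded to C3 and to a ring carbon. Each of these two chain carbons carries two hydrogens, and H8 is one of the pair on C8.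

What else does the ring carry? It has one cyano group, meta to the chain, with one ring carbon standing between the two substituted positions. The other four ring carbons bear hydrogen.

How are the atoms that exchange H8 connected as drawn? Counting along the bonds, H8 reaches O1 through C8, C3 and Se5.

What is new in the products? One molecule has become two. In the selenium product, O1 bears the former H8 and is singly bonded to Se5, which keeps its methyl group. In the other, C8 bears the ring and one hydrogen, and C3 bears two hydrogens, at the ends of the new double bond.

The geometries come from B3LYP-D3(BJ)/def2-SVP; the barriers, electronic energies in the gas phase, count from the reactant at its lowest located minimum. At B3LYP-D3(BJ)/def2-SVP this step's barrier is 17.9 kcal/mol, at B3LYP-D3(BJ)/def2-TZVP 20.0 kcal/mol: a move by +2.1 kcal/mol. For that change the class's median is +2.6 kcal/mol over 57 steps computed alike; eight of ten lie between +1.7 kcal/mol and +3.2 kcal/mol; this step lies inside that span. The barrier at B3LYP-D3(BJ)/def2-SVP with the class's median added came within 0.9 kcal/mol of the barrier at B3LYP-D3(BJ)/def2-TZVP in eight of ten or more of these steps: allow for as much on a next step of the class. For this step the sum is 20.5 kcal/mol and the barrier at B3LYP-D3(BJ)/def2-TZVP 20.0 kcal/mol: 0.5 kcal/mol apart, within the allowance; with nothing added the two barriers lie 2.1 kcal/mol apart; this step is itself among the 57 steps counted.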